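Let us write the step on the board: `N(C(N[C@H]1[C@H](C1)c1[c:3](c(C(=O)C)ccc1F)[O-:8])=O)c1ncc(cc1)Br.C=C[CH2:7][Br:9]>>c1c(Br)cnc(NC(N[C@H]2[C@H](C2)c2[c:3](c(ccc2F)C(C)=O)[O:8][CH2:7]C=C)=O)c1.[Br-:9]`. We read the structures before anything else. In the substrate, O8 carries the negative charge and sits on the ring carbon C3. The two ring carbons beside C3 bear an acetyl group and a cyclopropane ring, and that cyclopropane carries a urea nitrogen. In the allyl bromide, C7 holds Br9 and is joined to a vinyl group. Between the two sides of the equation, O8-C7 forms and C7-Br9 breaks. As drawn, the step is an SN2 attack on an alkyl halide by an aryloxide. How high is the saddle point between these two sides? And how does the number depend on which kind of energy we mean and where we count from?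

Let us fix the terms: numbers mean gas-phase electronic energy, measured from the separated molecules, unless said otherwise. The neural network potential OrbMol v2 produced the energies and structures. On that footing the step faces a barrier that comes to 8.1 kcal/mol in electronic energy above the isolated molecules. The barrier is that of one starting conformer.

Now we leave the bare electronic energy. Turning to free energy, we have a barrier that comes to 23.0 kcal/mol in free energy (Grimme's treatment of low modes, 1 atm and 298 K) above the separate molecules. The barrier from the separated molecules rises by 14.9 kcal/mol as free energy is used instead of electronic energy. The treatment of low modes after Grimme gives each vibration an entropy between that of a harmonic oscillator and that of a free rotor, the softer the vibration the closer to the rotor, while zero-point energy and enthalpy stay harmonic.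

From where is the barrier counted? We have two candidates on the board: the two molecules apart, and the pair held together, a minimum of its own. For the pair, the calculation offers a barrier that comes to 18.4 kcal/mol in electronic energy above the complex of both partners. Counting from the complex of both partners instead of the separated molecules adds 10.3 kcal/mol to the electronic barrier. In free energy, the pair gives a barrier that comes to 19.6 kcal/mol in free energy above the complex of both partners. The potential was fitted to ωB97M-V with def2-TZVPD.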